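In `C[Si](C)(C)C/[CH:9]=[CH:6]/[C:1](C)=[N+:8]=[N-:2]>>C[Si](C)(C)C[C@H:9]1[CH:6]=[C:1](C)[N:8]=[N:2]1`, the one bond to be made is C9-N2, and the bonds to be given up are the double bonds C9-C6 and C1-N8, each of which stands as a single bond in the product. The step drawn here, read from left to right, is a 1,5-electrocyclisation of a vinyldiazo compound to a 3H-pyrazole. The reactant is an open chain. C1 carries a methyl group and is doubly bonded to N8, which bears a formal positive charge and is in turn doubly bonded to the terminal N2, which bears a formal negative charge. C1 is also bonded to C6, and C6 is joined to C9 by a double bond drawn trans. C9 holds one hydrogen and a trimethylsilylmethyl group, a methylene carrying a silicon with three methyl groups. The product is a neutral five-membered ring with the two nitrogens doubly bonded to each other. Its ring atoms run C9, C6, C1, N8, N2, and the new C9-N2 bond closes it. C6-C1 rises to a double bond. C9 now has four single bonds, to N2, C6, hydrogen and the methylene, and is drawn as a stereocentre of one defined configuration. Reaction energies are differences between the reactant and the product, each at its lowest located minimum; all energies are electronic energies in the gas phase; the two levels differ in how the energy is computed, not in the structures: the geometries are those of B3LYP-D3(BJ)/def2-SVP. This step's reaction energy reads -11.2 kcal/mol at M06-2X/def2-TZVP and -15.7 kcal/mol at ωB97M-V/def2-TZVP: the reaction energy shifts by -4.5 kcal/mol. For this class (99 counted steps), the shift has a median of -3.8 kcal/mol, eight of ten from -4.5 kcal/mol to -3.5 kcal/mol; this step, not one of those counted, lies at the lower end of that span. On a further step of the class, the class's rule gives that step's reaction energy at ωB97M-V/def2-TZVP as the one at M06-2X/def2-TZVP less 3.8 kcal/mol; 0.7 kcal/mol is the margin (how far that span reaches from its median); the margin tells how well the one level can stand in for the other in this class, not how accurate either is. For this step the rule yields -11.2 kcal/mol less 3.8 kcal/mol, that is -15.0 kcal/mol; the calculation at ωB97M-V/def2-TZVP has -15.7 kcal/mol; the two values lie 0.7 kcal/mol apart, inside the margin; without the median shift the two values lie 4.5 kcal/mol apart.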